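The bonds to be made and broken can be read by their atom labels from the drawing: `[N-:9]=[N+:7]=[O:5].C[C:6](C)=[CH:2]C1CCC1>>C[C:6]1(C)[O:5][N:7]=[N:9][C@H:2]1C1CCC1`. As drawn, from left to right, this step is a 1,3-dipolar cycloaddition of nitrous oxide to an alkene. The new bonds are O5-C6 and N9-C2. On the left stand two molecules. Nitrous oxide, `[N-:9]=[N+:7]=[O:5]`, is a chain of three atoms, N9, N7 and O5, with a negative formal charge on N9, a positive formal charge on N7, and a double bond drawn on each side of N7. The alkene, `C[C:6](C)=[CH:2]C1CCC1`, has its double bond between C6 and C2. C6 carries two methyl groups. C2 carries one hydrogen and a cyclobutyl group, a ring of four carbons attached through one of its members. No atom leaves its partner in this step. O5-N7 drops to a single bond, and C6-C2 drops to a single bond. On the right stands one molecule, `C[C:6]1(C)[O:5][N:7]=[N:9][C@H:2]1C1CCC1`, with a ring of five atoms: C6, O5, N7, N9 and C2. It is drawn with no formal charges. In it, C6 is bonded to oxygen, to C2 and to both methyl carbons. C2 is bonded to nitrogen, to C6, to hydrogen and to the cyclobutyl group, and it is drawn as a stereocentre with one defined configuration. Both levels are run on one set of geometries, from B3LYP-D3(BJ)/def2-SVP; a reaction energy is the difference between the separate, relaxed molecules of the two sides; the energies are electronic, in the gas phase. The reaction energy of this step is -13.0 kcal/mol at M06-2X/def2-TZVP, -15.5 kcal/mol at ωB97M-V/def2-TZVP, a shift of -2.5 kcal/mol. For this class (152 counted steps), the median shift is -2.5 kcal/mol and eight of ten fall between -3.0 kcal/mol and -1.8 kcal/mol; this step is among those counted and lies inside that span. For a further step in this class, the class's rule gives its reaction energy at ωB97M-V/def2-TZVP as the one at M06-2X/def2-TZVP less 2.5 kcal/mol, allowing 0.7 kcal/mol, as far as that span reaches from the median; the margin tells how well the one level can stand in for the other in this class, not how accurate either is. Worked on this step, -13.0 kcal/mol less 2.5 kcal/mol makes -15.5 kcal/mol: the value at ωB97M-V/def2-TZVP, to the tenth.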